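Groups at the reacting atoms, straight from the drawing of `CO[c:7]1o[cH:8][cH:5][cH:4]1.N#C/[CH:3]=[CH:6]/Cl>>CO[C@:7]12O[C@H:8]([CH:5]=[CH:4]1)[C@H:6](Cl)[C@H:3]2C#N`: a methoxy group on C7, one hydrogen on each of C8, C5 and C4, a cyano group on C3 and a chlorine on C6, with C3 and C6 each also carrying one hydrogen. As drawn, from left to right, this step is a Diels-Alder reaction.

The left-hand molecule is a furan, a five-membered ring of four carbons and one oxygen, and C7 and C8 are the two carbons bonded to that oxygen. The methoxy group therefore stands on a ring carbon next to the oxygen, and C8, on the other side of the oxygen, has only its hydrogen. The right-hand molecule is an alkene with the double bond C3-C6, its cyano group and chlorine drawn trans across that bond.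

The pairing as drawn: C3, the cyano carbon, joins C7, the methoxy carbon, and C7-C3 forms. C6, the chlorine carbon, joins C8, and C8-C6 forms. Two bonds form and none breaks. With the furan written with double bonds at C7-C4 and C5-C8, each of those drops to a single bond, C4-C5 rises to a double bond, and C3-C6 drops to a single bond. At the saddle point the reacting atoms form a ring of six atoms, and the transition state is exo.

New in the product is a ring of six carbons, bridged across C7 and C8 by the old furan oxygen. C7 now bears the methoxy group, that oxygen, C4 and C3, and no hydrogen.

Both barriers are electronic energies in the gas phase, counted from the separated molecules, on geometries from B3LYP-D3(BJ)/def2-SVP. Between B3LYP-D3(BJ)/def2-SVP and B3LYP-D3(BJ)/def2-TZVP this step's barrier moves by +3.7 kcal/mol: from 9.5 kcal/mol to 13.2 kcal/mol. Over 3,831 steps of the class, computed alike, that change has a median of +4.1 kcal/mol; its middle eight tenths run from +3.3 kcal/mol to +5.1 kcal/mol: this step lies inside that span. For a next step of this class computed alike: add the class's median to the barrier at B3LYP-D3(BJ)/def2-SVP and allow for 1.0 kcal/mol: so near the sum came to the barrier at B3LYP-D3(BJ)/def2-TZVP in eight of ten or more of these steps. Held against this step: the sum, 13.6 kcal/mol, lies 0.4 kcal/mol from the barrier at B3LYP-D3(BJ)/def2-TZVP, 13.2 kcal/mol: inside the allowance.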